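We put the molecule on the board: `O=[S:8](c1ccccc1)(=[O:2])[n:4]1c2ccccc2[n:5][c:3]1-[c:1]1[c:7]([F:9])ccc[c:10]1[F:6]`. Behind the energies and structures stands the neural network potential OrbMol v2. We walk in from the far end, at the unsubstituted phenyl ring on S8. From there we step past O2 and its partner oxygen on that sulfur and enter the benzimidazole, a benzene ring fused to an imidazole, whose C3 lies between its ring nitrogens. From C3 we cross to C1, the first atom of the difluorophenyl ring, and here we stop: C3-C1 is the moving part. No bond forms or breaks: this is a turn about the bond linking two aromatic rings, by way of the flat form. We now list the neighbours that must pass each other as the rings go round. Next to the axis, N4 bears a sulfonyl group, N5 is bare, C10 bears a fluorine and C7 bears a fluorine. That gives us our questions. How far from a common plane do the rings sit at each point? Which atoms meet which on the way through? Which contact comes tightest, and what does the sulfonyl side do meanwhile? Does the axis itself respond? How high does the barrier lie, and do start and end differ in energy? We take the shape first. The angle between the two ring planes goes from about 75° at the start to 18° at the saddle point and to about 75° at the end. At the saddle point N4 faces C7 and N5 faces C10. We look at each passing pair in turn. Where N4 passes C7, the nearest approach is O2···F9 at 2.50 Å. Where N5 passes C10, N5···F6 closes to 2.51 Å at the transition state. The group joined through S8-N4 turns as well. We write down two readings around the moving bond. At the transition state C3-C1 is 1.49 Å; it is 1.48 Å at the start and 1.48 Å at the end. The angle N4-C3-C1 reads 131° at the saddle point, against 123° at the start and 123° at the end. Before the energies, a word on their origin. The potential mimics ωB97M-V with def2-TZVPD. We turn to the last column of the board. Counting starts at the starting form, in gas-phase electronic energy, where nothing else is named. The turn takes a barrier of 22.4 kcal/mol in electronic energy, or a free energy barrier of 23.3 kcal/mol at 298 K (low modes treated after Grimme). The path started from a single initial conformer. The end minus the start comes to 0.0 kcal/mol in electronic energy, and the two count as level. In free energy at 298 K the end lies at 0.0 kcal/mol against the start. One ring is symmetric about the axis in the drawing, so a turn in the opposite sense brings equivalent atoms together; it was not computed.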